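`C/[C:3]([O:2]N)=[C:9](\C)[CH:8]=O`

Bonds to make and break here, C8-O2, C9-C8 and C3-O2, read off the drawn reaction: `C/[C:3]([O:2]N)=[C:9](\C)[CH:8]=O>>C[C:3]#[C:9]C.N[O:2][CH:8]=O`. A class here gathers steps in which the same bonds change; in this step a carbon-oxygen bond forms, a carbon-carbon bond breaks, a carbon-oxygen bond breaks and a carbon-carbon double bond becomes a triple bond; its fellow members are steps that start from one molecule, from a public data set, recomputed here. Membership goes by the changing bonds and by which of them share an atom, not by what else the molecule bears; the largest member has 10 non-hydrogen atoms.

The reactant is one open-chain molecule built on the C3-C9 double bond, and all four positions on that alkene are taken. C3 bears a methyl group and O2. O2 in turn bears the amino group, and together they form an aminooxy group on the alkene. C9 bears another methyl group and C8, the carbon of a formyl group, and the molecule is therefore also an aldehyde. As drawn, the two methyl groups stand cis across the double bond. O2 and C8 stand cis to each other as well. In this step one bond forms and two bonds break: C8-O2 forms, C9-C8 breaks and C3-O2 breaks, while C3-C9 rises to a triple bond. At the saddle point C3, O2, C8 and C9 make up a ring of four atoms. Two molecules result. One is the alkyne `C[C:3]#[C:9]C`, with C3 and C9 each bearing one methyl group on the new triple bond. The other is `N[O:2][CH:8]=O`, where O2 now bears the formyl carbon C8 in place of C3, a formate ester on the oxygen of hydroxylamine.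

One level throughout, B3LYP-D3(BJ)/def2-SVP, geometries and harmonic frequencies included; 298.15 K, an ideal gas at 1 atm; in this class one molecule passes through the saddle point; each barrier is taken from the minimum at the reactant end of the path. To the electronic barrier are added the changes in zero-point energy and thermal enthalpy and the entropy term, which is minus the temperature times the change in entropy. In free energy the barrier of this step reads 70.4 kcal/mol, in electronic energy 72.8 kcal/mol: they differ by the correction, -2.4 kcal/mol. Four in five of 78 counted steps of the class show a correction from -4.5 kcal/mol to -2.0 kcal/mol, median -3.0 kcal/mol; this step's correction lies inside that range. A margin of 1.5 kcal/mol around the electronic barrier less 3.0 kcal/mol took in at least four in five of these steps: keep it for a further step. Here: 72.8 kcal/mol less 3.0 kcal/mol leaves 69.8 kcal/mol, against 70.4 kcal/mol computed: 0.6 kcal/mol apart, inside the margin.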